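Which way round does the alkyne add to the azide, and does the calculation separate the two orientations at all?

Start with the drawn molecules. The azide is `Clc1ccccc1[N:7]=[N+:2]=[N-:5]`: N7 carries the chlorophenyl ring, N2 stands in the middle of the nitrogen chain, and N5 is the terminal nitrogen. The alkyne is `FC(F)C[C:4]#[CH:1]`: C4 carries the difluoroethyl group, and C1 is the unsubstituted end, with its hydrogen. Each end of the azide chain has to bond to one end of the triple bond, and a five-membered ring closes. That leaves two ways to pair the atoms.

Fork one, the substituted carbon at substituted nitrogen path: `Clc1ccccc1[N:7]=[N+:2]=[N-:5].FC(F)C[C:4]#[CH:1]>>FC(F)C[c:4]1[n:7](-c2ccccc2Cl)[n:2][n:5][cH:1]1`. Here N7-C4 forms and N5-C1 forms, and the product is `FC(F)Cc1cnnn1-c1ccccc1Cl`, with the two substituted ring atoms directly bonded to each other.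

Fork two, the substituted carbon at terminal nitrogen path: `Clc1ccccc1[N:7]=[N+:2]=[N-:5].FC(F)C[C:4]#[CH:1]>>FC(F)C[c:4]1[n:5][n:2][n:7](-c2ccccc2Cl)[cH:1]1`. Here N7-C1 forms and N5-C4 forms, and the product is `FC(F)C[c:4]1[cH:1][n:7](-c2ccccc2Cl)[n:2][n:5]1`, where C1 stands between the two substituted ring atoms.

The starting molecules are shared, and two bonds form on each path. So the open questions are these. How do the two new bonds of each path compare in length at the transition state? How high is each barrier? Is there a gap worth naming? And where do the two transition states differ?

Note to self on terms: by bond order is meant the Wiberg bond order in the IAO basis, by charge the IAO charge, at B3LYP-D3(BJ)/def2-SVP.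

Geometry now, one path at a time. On fork one, N5-C1 at the transition state of the substituted carbon at substituted nitrogen path, 2.10 Å, is shorter than N7-C4, 2.22 Å. On fork two, N7-C1 at the transition state of the substituted carbon at terminal nitrogen path, 2.18 Å, and N5-C4, 2.16 Å, are about the same. For that second structure, at the transition state of the substituted carbon at terminal nitrogen path, N5-C4 and N7-C1 are about equally far along. Where do the two saddle points stand along their paths? Here the transition state is early in both paths.

On to energies. The setting, unless another is named: electronic energy, ωB97M-V/def2-TZVP//B3LYP-D3(BJ)/def2-SVP, the gas phase, with a barrier measured from the separated molecules. With both saddle points in hand, the barrier in electronic energy above the separated molecules at ωB97M-V/def2-TZVP//B3LYP-D3(BJ)/def2-SVP in the gas phase on the substituted carbon at substituted nitrogen path, 17.4 kcal/mol, and that on the substituted carbon at terminal nitrogen path, 17.7 kcal/mol, are about the same.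

Is there a gap worth naming? The barrier in electronic energy above the separated molecules at ωB97M-V/def2-TZVP//B3LYP-D3(BJ)/def2-SVP in the gas phase of the substituted carbon at terminal nitrogen path and that of the substituted carbon at substituted nitrogen path lie 0.3 kcal/mol apart, which counts as about the same. As for a verdict, the substituted carbon at substituted nitrogen path and the substituted carbon at terminal nitrogen path lie too close to name a winner.

What sets the two transition states apart? Charges are the next place to look, beginning at the ends of the azide chain. At the ring-bearing nitrogen, the charge on N7 at the transition state of the substituted carbon at substituted nitrogen path, -0.20 e, is more negative than that at the transition state of the substituted carbon at terminal nitrogen path, -0.17 e. At the terminal nitrogen, the charge on N5 at the transition state of the substituted carbon at substituted nitrogen path, -0.13 e, is more positive than that at the transition state of the substituted carbon at terminal nitrogen path, -0.17 e.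

Then the alkyne ends. Fork one carries a charge of -0.01 e on C4 at the transition state of the substituted carbon at substituted nitrogen path and a charge of -0.22 e on C1. Fork two carries a charge of -0.04 e on C4 at the transition state of the substituted carbon at terminal nitrogen path and a charge of -0.18 e on C1.

Now the two ring products. Comparing them, the reaction energy in electronic energy between the separate, relaxed molecules of the two sides at ωB97M-V/def2-TZVP//B3LYP-D3(BJ)/def2-SVP in the gas phase on the substituted carbon at substituted nitrogen path, -74.3 kcal/mol, and that on the substituted carbon at terminal nitrogen path, -75.0 kcal/mol, are about the same.

Last, for my own later use, the barriers once again with the energies taken from the geometry calculation: the barrier in electronic energy above the separated molecules at B3LYP-D3(BJ)/def2-SVP in the gas phase on the substituted carbon at substituted nitrogen path, 12.5 kcal/mol, and that on the substituted carbon at terminal nitrogen path, 12.5 kcal/mol, are about the same.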